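Look at the board with me: `Cl[C:8]1=[CH:10][CH2:9][CH2:3][CH:12]=[CH:7]1.N#C/[CH:13]=[CH:6]/C#N>>Cl[c:8]1[cH:10][cH:9][cH:3][cH:12][cH:7]1.N#C[CH2:13][CH2:6]C#N`. What sits on or next to the reacting atoms? In the chlorinated ring, C9 and C3 are neighbours, with H9 on C9 and H3 on C3. C9 is joined to C10 of the double bond C8-C10, and C3 is joined to C12 of the double bond C12-C7. The chlorine stands on C8. In the other molecule, C13 and C6 share a double bond, and each of them carries a cyano group.

What has to change? The bonds H9-C13 and H3-C6 form, and H9-C9 and C3-H3 break. C13-C6 drops to a single bond, and C9-C3 gains double-bond character. The step drawn here, read from left to right, is a transfer of two hydrogens from a dihydroarene to an alkene, drawn as one step.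

How high is the barrier? Is it one number or several, and where do you start counting? For our count, unless something else is named, an energy here is an electronic energy at ωB97M-V/def2-TZVP on geometries from B3LYP-D3(BJ)/def2-SVP in the gas phase, and a barrier is counted from the separated molecules. The saddle point then stands at a 30.5 kcal/mol barrier in electronic energy above the separated molecules at ωB97M-V/def2-TZVP//B3LYP-D3(BJ)/def2-SVP in the gas phase.

What about zero-point energy? You now read a 27.4 kcal/mol barrier in electronic energy with zero-point energy above the separated molecules at ωB97M-V/def2-TZVP//B3LYP-D3(BJ)/def2-SVP in the gas phase. And enthalpy? The step shows a 26.9 kcal/mol barrier in enthalpy above the separated molecules at ωB97M-V/def2-TZVP//B3LYP-D3(BJ)/def2-SVP in the gas phase.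

The next barrier is the one that enters the rate constant of transition state theory: the difference between the saddle point and the starting state once heat and thermal motion at fixed temperature and pressure are counted in. Here the step faces a 39.2 kcal/mol barrier in free energy (harmonic, 1 atm) above the separated molecules at ωB97M-V/def2-TZVP//B3LYP-D3(BJ)/def2-SVP in the gas phase. Treat the low modes after Grimme and you find a 40.4 kcal/mol barrier in free energy (low modes after Grimme, 1 atm) above the separated molecules at ωB97M-V/def2-TZVP//B3LYP-D3(BJ)/def2-SVP in the gas phase. Take the other standard state and you have a 37.4 kcal/mol barrier in free energy (harmonic, 1 M) above the separated molecules at ωB97M-V/def2-TZVP//B3LYP-D3(BJ)/def2-SVP in the gas phase. Combine that standard state with the Grimme treatment and you meet a 38.5 kcal/mol barrier in free energy (low modes after Grimme, 1 M) above the separated molecules at ωB97M-V/def2-TZVP//B3LYP-D3(BJ)/def2-SVP in the gas phase.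

Where does the count begin? Two partners offer two zeros: the separated molecules and the complex they form. Take the complex and the step has a 36.8 kcal/mol barrier in electronic energy above the complex of the two partners at ωB97M-V/def2-TZVP//B3LYP-D3(BJ)/def2-SVP in the gas phase. With free energy, you get a 35.1 kcal/mol barrier in free energy (harmonic, 1 atm) above the complex of the two partners at ωB97M-V/def2-TZVP//B3LYP-D3(BJ)/def2-SVP in the gas phase.

Now look at the geometry level on its own. How far apart do the two zeros lie there? Counted from the complex of the two partners the barrier in electronic energy at B3LYP-D3(BJ)/def2-SVP in the gas phase is 8.8 kcal/mol higher than counted from the separated molecules. One caution: in a basis of this size each partner borrows the other's basis functions once the two are close, which lowers the complex and the transition state by a few kcal/mol against the separated molecules (basis-set superposition).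

Where does the step lead? The path shows a -38.8 kcal/mol reaction energy in electronic energy between the minima at the two ends of the path at B3LYP-D3(BJ)/def2-SVP in the gas phase. The step has a -40.3 kcal/mol reaction energy in electronic energy between the minima at the two ends of the path at ωB97M-V/def2-TZVP//B3LYP-D3(BJ)/def2-SVP in the gas phase.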